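At the reactant end of the path stand two partners, the nitrile imine `CCC#[N+][N-]C` and `CCN(C)C#N`, which carries the cyano group; with the reacting atoms labelled, the step reads `CC[C:5]#[N+:7][N-:8]C.CCN(C)[C:1]#[N:6]>>CCN(C)[c:1]1[n:8](C)[n:7][c:5](CC)[n:6]1`. The step drawn here, read from left to right, is a 1,3-dipolar cycloaddition of a nitrile imine to a cyano group.

Both reactants are open-chain molecules: neither holds a ring. In the nitrile imine, C5 bears an ethyl group and is joined by a triple bond to N7, which carries a formal positive charge. N7 is joined to N8, which carries a formal negative charge and a methyl group. The chain C5, N7, N8 thus supplies three atoms of the new ring. In the partner, C1 bears an amino nitrogen with an ethyl and a methyl group and is joined by a triple bond to N6; this pair supplies the other two ring atoms. C5 and N8 are the ends of the chain, and each is paired with an atom of the cyano group: C5 with N6, N8 with C1. Two bonds form to close the ring: C5-N6 and N8-C1. N7 forms no new bond and stands between C5 and N8 in the ring. The product holds a five-membered ring that runs C1, N8, N7, C5, N6, with the ethyl group on C5, the methyl group on N8 and the amino nitrogen on C1, and it bears no formal charges. C5-N7 and N6-C1, drawn as triple bonds in the reactants, are ring bonds in the product.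

Unless something else is named, an energy here is an electronic energy at B3LYP-D3(BJ)/def2-SVP in the gas phase and a barrier is counted from the complex of the two partners. The charges are IAO charges and the bond orders are of Wiberg's kind, in the IAO basis.

The pairs to look at along the path are C5 with N6 and N8 with C1. 3% into the stretch of the path in which the bonds change, the electronic energy at B3LYP-D3(BJ)/def2-SVP in the gas phase stands at 8.7 kcal/mol above the complex of the two partners; C5-N6 is 2.39 Å long (bond order 0.08), N8-C1 is 2.68 Å long (0.07).

Where does the transition state lie? The transition state lies at 22% of the stretch of the path in which the bonds change. Early or late is judged here by the bond orders: on average the two forming bonds have come 17% of their way at the transition state (early under 40%, late over 60%), which makes it early; the place on the way, in per cent of the stretch, is a second measure. The computed climb to it comes out as an 11.5 kcal/mol barrier in electronic energy above the complex of the two partners at B3LYP-D3(BJ)/def2-SVP in the gas phase. The same saddle point carries a 12.8 kcal/mol barrier in electronic energy above the complex of the two partners at ωB97M-V/def2-TZVP//B3LYP-D3(BJ)/def2-SVP in the gas phase.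

Do C5-N6 and N8-C1 change together or one after the other? Along the path N8-C1 lags behind C5-N6. C5-N6 is half changed at 39% of the stretch of the path in which the bonds change, and N8-C1 is half changed at 64% of that stretch. Along the path the bonds change in one stage.

Next in view are C5 with N6 and N8 with C1 once more. 75% into the stretch of the path in which the bonds change, the electronic energy at B3LYP-D3(BJ)/def2-SVP in the gas phase stands at 31.4 kcal/mol below the complex of the two partners; C5-N6 is 1.40 Å long (bond order 1.14), N8-C1 is 1.84 Å long (0.78). The point at 75% of that stretch is not the path's end: its energy stands 45.7 kcal/mol above the minimum at the product end of the path. The calculation gives a -77.1 kcal/mol reaction energy in electronic energy between the minima at the two ends of the path at B3LYP-D3(BJ)/def2-SVP in the gas phase.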